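Right, the structures. I read the step as drawn: `C[C:3]#[N+:5][S-:8].C[C:2](C)=[N:1]C1CC1>>C[C:3]1=[N:5][S:8][N:1](C2CC2)[C:2]1(C)C`. On the left, C3 carries one methyl group and has a triple bond to N5. N5 has a positive formal charge and is bonded to S8. S8 has a negative formal charge and carries no other group. In the other partner, C2 carries two methyl groups and has a double bond to N1. N1 carries the cyclopropyl group.

Now the right side. The drawn product has no formal charges. It holds a new ring of five atoms. Going round it, I pass C3, N5, S8, N1 and C2, and then I am back at C3. Two bonds form: C3-C2 and S8-N1. C2-N1 drops to a single bond. C3-N5 is drawn triple on the left and double on the right. The methyl group stays on C3, and both methyl groups stay on C2. C2 then has four single bonds. S8 then has two single bonds, to N5 and N1. N1 then has three single bonds, to C2, S8 and the cyclopropyl group. I commit to this reading of the drawing and move on.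

As drawn, from left to right, this step is a 1,3-dipolar cycloaddition of a nitrile sulfide to an imine. This way round is one of two ways in which these two partners could add; calculation alone does not settle which way such partners take in an experiment.

Next I fix my terms. Here the level is B3LYP-D3(BJ)/def2-SVP in the gas phase, energies are told in electronic energy and a barrier is measured from the complex of the two partners, save where something else is named. Also, by bond order is meant the Wiberg bond order in the IAO basis, by charge the IAO charge.

I take the path point by point, and the two bonds to watch are C3-C2 and S8-N1. Here is where those atoms stand: 4% into the stretch of the path in which the bonds change, the electronic energy at B3LYP-D3(BJ)/def2-SVP in the gas phase stands at 13.8 kcal/mol above the complex of the two partners; C3-C2 is 2.58 Å long (bond order 0.06), S8-N1 is 2.79 Å long (0.06).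

At which point of the stretch does the transition state stand? The transition state comes at 36% of the stretch of the path in which the bonds change.

How high does that saddle stand? The calculation finds a barrier of 21.6 kcal/mol in electronic energy above the complex of the two partners at B3LYP-D3(BJ)/def2-SVP in the gas phase. Beside it stands a barrier of 26.4 kcal/mol in electronic energy above the complex of the two partners at ωB97M-V/def2-TZVP//B3LYP-D3(BJ)/def2-SVP in the gas phase.

Is that transition state early or late, judged by the bonds? Early or late is judged here by the bond orders: on average the two forming bonds have come 34% of their way at the transition state (early under 40%, late over 60%), which makes it early; the place on the way, in per cent of the stretch, is a second measure.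

I note the shape of the path as well. Along the path the bonds change in one stage.

Back to C3-C2 and S8-N1 once more: 96% into the stretch of the path in which the bonds change, the electronic energy at B3LYP-D3(BJ)/def2-SVP in the gas phase stands at 9.0 kcal/mol below the complex of the two partners; C3-C2 is 1.55 Å long (bond order 0.93), S8-N1 is 2.01 Å long (0.82).

At 96% of that stretch the path is not yet at its end: the energy there lies 9.3 kcal/mol above the minimum at the product end of the path. The step has a -18.3 kcal/mol reaction energy in electronic energy between the minima at the two ends of the path at B3LYP-D3(BJ)/def2-SVP in the gas phase. This step's reaction energy is better taken from ωB97M-V/def2-TZVP, which on the same geometries gives -28.9 kcal/mol.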